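Could you take me through this step, from its structures to its barrier, and tell me what to allow for on a next step of the same kind?

Gladly, and we begin with the drawing, looking at the groups that sit on and next to the reacting atoms: `COC(=O)[CH:8]=[N+:2]=[N-:4].COC[CH:1]=[S:7]>>COC[C@@H:1]1[N:4]=[N:2][C@@H:8](C(=O)OC)[S:7]1`.

As drawn, from left to right, this step is a 1,3-dipolar cycloaddition of a diazo compound to a thiocarbonyl group.

Take the diazo compound. C8 carries one hydrogen and a methyl ester group, whose carbonyl carbon is bonded directly to C8. C8 is also bonded to N2, and N2 to N4, giving an unbranched chain of three atoms. As drawn, N2 bears a formal positive charge and N4 a formal negative charge, and both links in the chain are double bonds.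

Now the thiocarbonyl compound. C1 carries one hydrogen and a methoxymethyl group, and it is double-bonded to S7. The ether oxygen of that group stands one carbon away from C1, and S7 bears nothing beyond its bond to C1.

Next, pair the two ends of the chain with the two atoms of the thiocarbonyl group. Two bonds form between the molecules: C8-S7 is a new bond from the carbon end of the chain to sulfur, and N4-C1 is a new bond from the nitrogen end to the thiocarbonyl carbon. C8-N2 drops to a single bond, and S7-C1 drops to a single bond. N2-N4 is drawn as a double bond on both sides of the arrow.

The product is a ring of five atoms in which sulfur links C1 and C8, and the formal charges are gone. C1 now bears N4 and S7 along with its hydrogen and methoxymethyl group, while C8 bears N2 and S7 along with its hydrogen and ester group.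

Both barriers are electronic energies in the gas phase, counted from the separated molecules, on geometries from B3LYP-D3(BJ)/def2-SVP.

The barrier of this step: 2.9 kcal/mol at B3LYP-D3(BJ)/def2-SVP; 6.9 kcal/mol at ωB97M-V/def2-TZVP; the move, +4.0 kcal/mol.

Eight of ten of the 30 steps of its class computed alike show a move between +3.2 kcal/mol and +4.8 kcal/mol, with a median of +4.0 kcal/mol: this step lies inside that span.

In eight of ten or more of these steps the class's median, added to the barrier at B3LYP-D3(BJ)/def2-SVP, gave the barrier at ωB97M-V/def2-TZVP to within 0.8 kcal/mol: on a next step of the class computed alike allow for that much.

For this step too the sum came within the allowance: 6.9 kcal/mol, 0.0 kcal/mol from its barrier at ωB97M-V/def2-TZVP; taken as it is, the barrier at B3LYP-D3(BJ)/def2-SVP misses that at ωB97M-V/def2-TZVP by 4.0 kcal/mol; this step is one of the 30 steps counted.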